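Which number is the barrier of the step `COC(OC)[N+:2]([BH3-:4])=[C:5](C)C>>COC(OC)[N:2]([BH2:4])[CH:5](C)C`, when I keep meeting several for the same saddle point?

B4-H4 has to break and H4-C5 has to form, so H4 leaves boron and ends on carbon. Read the left side of the drawing: N2 carries the formal plus charge and the dimethoxymethyl group, B4 carries the formal minus charge and three hydrogens, and C5 carries two methyl groups and is double-bonded to N2. On the right side, C5 holds the former H4 beside its two methyl groups, C5-N2 drops to a single bond, and both formal charges are gone. B4 keeps two hydrogens. The step drawn here, read from left to right, is a hydride shift from boron to carbon in the Lewis adduct of a borane and an imine. The step starts from the Lewis adduct of the borane and the imine, and the B-N bond stays; the saddle point and the path are computed here for that adduct alone, in the gas phase.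

Your question splits into three smaller ones. From which starting point is the climb to this saddle point counted? What happens to the number when the energy method changes while the geometries stay put? And what does a continuum solvent do to it?

We need a convention for any number at all: the level is ωB97M-V/def2-TZVP//B3LYP-D3(BJ)/def2-SVP in the gas phase, the energies are given in electronic energy and a barrier is counted from the reactant at its lowest located minimum, unless something else is named. Our reference number is a barrier that comes to 22.8 kcal/mol above the reactant at its lowest located minimum, in electronic energy at ωB97M-V/def2-TZVP//B3LYP-D3(BJ)/def2-SVP in the gas phase.

Now the starting point. The path through the saddle point ends on the reactant side in a minimum of its own, and a count can begin there too. From there the calculation has a barrier that comes to 17.4 kcal/mol above the minimum at the reactant end of the path, in electronic energy at ωB97M-V/def2-TZVP//B3LYP-D3(BJ)/def2-SVP in the gas phase. Both numbers belong to the same saddle point, and each needs its zero named beside it.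

Next, hold the structures and change the energy method. With the saddle point and the minima on both sides kept as optimised at B3LYP-D3(BJ)/def2-SVP, the barrier in electronic energy above the reactant at its lowest located minimum in the gas phase comes to 25.0 kcal/mol at B3LYP-D3(BJ)/def2-SVP, 22.6 kcal/mol at M06-2X/6-311+G(d,p), 23.5 kcal/mol at M06-2X/6-31G(d), 22.5 kcal/mol at PBE0-D3(BJ)/def2-TZVP and 22.8 kcal/mol at ωB97M-V/def2-TZVP. Each of these can also be read as a shift from the level that produced the geometries, so take them one pair at a time. In the opening pair, set against B3LYP-D3(BJ)/def2-SVP, M06-2X/6-311+G(d,p)//B3LYP-D3(BJ)/def2-SVP lowers the barrier, counted from the reactant at its lowest located minimum, by 2.4 kcal/mol; both barriers are in electronic energy in the gas phase. In the next pair, set against B3LYP-D3(BJ)/def2-SVP, M06-2X/6-31G(d)//B3LYP-D3(BJ)/def2-SVP lowers the barrier, counted from the reactant at its lowest located minimum, by 1.5 kcal/mol; both barriers are in electronic energy in the gas phase. In the pair after that, set against B3LYP-D3(BJ)/def2-SVP, PBE0-D3(BJ)/def2-TZVP//B3LYP-D3(BJ)/def2-SVP lowers the barrier, counted from the reactant at its lowest located minimum, by 2.5 kcal/mol; both barriers are in electronic energy in the gas phase.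

Last comes the continuum solvent, with two solvents and two models for each. Take the opening solvent with its conductor-like model: the barrier, counted from the reactant at its lowest located minimum, rises by 1.2 kcal/mol on the way from the gas phase into a conductor-like polarizable continuum model of acetonitrile, at B3LYP-D3(BJ)/def2-SVP, in electronic energy. With its second model, the barrier, counted from the reactant at its lowest located minimum, rises by 2.2 kcal/mol on the way from the gas phase into the SMD (solvation model based on density) continuum model of acetonitrile, at B3LYP-D3(BJ)/def2-SVP, in electronic energy. Turning to the other solvent, the barrier, counted from the reactant at its lowest located minimum, moves by 0.7 kcal/mol on the way from the gas phase into a conductor-like polarizable continuum model of toluene, at B3LYP-D3(BJ)/def2-SVP, in electronic energy: the two values count as about the same. With the second model once again, the barrier, counted from the reactant at its lowest located minimum, rises by 1.4 kcal/mol on the way from the gas phase into the SMD (solvation model based on density) continuum model of toluene, at B3LYP-D3(BJ)/def2-SVP, in electronic energy.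

Where does the step lead, once the former H4 is bonded to C5? The step has a reaction energy of -26.9 kcal/mol between the minima at the two ends of the path, in electronic energy at ωB97M-V/def2-TZVP//B3LYP-D3(BJ)/def2-SVP in the gas phase. It also shows a reaction energy of -27.6 kcal/mol between the minima at the two ends of the path, in electronic energy at B3LYP-D3(BJ)/def2-SVP in the gas phase.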